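As drawn in `CC(C)(C)[C@@H:8](C)[C:5](=O)[CH:2]=[N+:3]=[N-:1]>>CC(C)(C)[C@@H:8](C)[CH:2]=[C:5]=O.[N:3]#[N:1]`, the reacting atoms of the reactant form a chain that runs from the stereocentre C8 through the carbonyl carbon C5 and the diazo carbon C2 to N3 and the terminal nitrogen N1. As drawn, from left to right, this step is a Wolff rearrangement. The reactant `C[C@@H:8]([C:5](=O)[CH:2]=[N+:3]=[N-:1])C(C)(C)C` is an alpha-diazo ketone. C8 bears a hydrogen, a methyl group and a tert-butyl group, and its fourth bond goes to C5. These four groups differ from one another, and C8 is therefore a stereocentre. C5 holds the oxygen by a double bond and has single bonds to C8 and C2. C2 bears one hydrogen and is joined to N3 by a double bond. N3 carries the formal positive charge, N1 carries the formal negative charge, and a double bond joins the two nitrogens as drawn. The C2-N3 bond breaks, and the N3-N1 bond rises to a triple bond, which gives dinitrogen, `N#N`. In the same step the C8-C5 bond breaks and the C8-C2 bond forms, while the C5-C2 bond rises to a double bond. The new molecule `C[C@@H:8]([CH:2]=[C:5]=O)C(C)(C)C` is a ketene: C2 now bears its hydrogen, C8 and a double bond to C5, and C5 bears two double bonds, one to C2 and one to the oxygen. Neither product carries a formal charge. The methyl and tert-butyl groups hold no bond that changes, and the drawn configuration at C8 places C2 where C5 stood. Both barriers count from the reactant at its lowest located minimum, at B3LYP-D3(BJ)/def2-SVP in the gas phase, with geometries and harmonic frequencies of that level; in this class one molecule passes through the saddle point. Zero-point energy is what a molecule's vibrations keep at absolute zero; a barrier takes in its change from starting point to saddle point. The barrier goes from 42.9 kcal/mol in electronic energy to 39.2 kcal/mol with zero-point energy: by -3.7 kcal/mol. In the 104 reactions counted for this class the median correction is -3.6 kcal/mol, four in five from -3.9 kcal/mol to -3.3 kcal/mol. For a further reaction of the class: its electronic barrier less 3.6 kcal/mol, margin 0.3 kcal/mol: enough in at least four of five counted reactions. 42.9 kcal/mol less 3.6 kcal/mol leaves 39.3 kcal/mol; computed: 39.2 kcal/mol; the gap, 0.1 kcal/mol, lies inside the margin. On the same geometries the more reliable ωB97M-V/def2-TZVP gives this step an electronic barrier of 33.0 kcal/mol.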